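`CC(C)[C@H]1[O:1][C@H:5]1[CH3:3]`

The bonds to be made and broken at C3, H5 and C5 stand in the labelled reaction `CC(C)[C@H]1[O:1][C@H:5]1[CH3:3]>>CC(C)[C@H]1[O+:1]=[C-:5]1.[CH4:3]`. The class of this step gathers steps that start from one molecule, drawn from two public data sets and recomputed at one level, in each of which, as here, a carbon-hydrogen bond forms, a carbon-carbon bond breaks, a carbon-hydrogen bond breaks and a carbon-oxygen single bond becomes a double bond. Membership goes by the changing bonds and by which of them share an atom, not by what else the molecule bears; the largest member has 10 non-hydrogen atoms. The reactant is an epoxide with a methyl group on one ring carbon and an isopropyl group on the other. C5 holds four single bonds: to O1, to the other ring carbon, to H5 and to the methyl carbon C3. The other ring carbon bears the isopropyl group and one hydrogen. Both ring carbons are stereocentres as drawn. C3 and H5 are both bonded to C5 in the reactant, and the new bond C3-H5 forms between them. C5-H5 breaks and C5-C3 breaks in the same step. O1-C5 rises to a double bond. At the saddle point, three of the four named atoms form a ring and the fourth lies outside it. One molecule gives two. The small one is methane, made up of C3, its three unnamed hydrogens and H5. The other is a three-membered ring with a double bond between O1 and C5, a formal positive charge on O1 and a formal negative charge on C5, which bears no substituent. The two formal charges cancel, and this ring product is neutral overall. Measured from the minimum at the reactant end of the path, the two barriers share one level, B3LYP-D3(BJ)/def2-SVP, which also gave geometries and harmonic frequencies; the gas counts as ideal, 1 atm, 298.15 K; in this class one molecule passes through the saddle point. From electronic to Gibbs free energy a barrier adds three changes: zero-point energy, thermal enthalpy, and entropy times minus the temperature. A correction of -4.9 kcal/mol leads from this step's barrier of 91.8 kcal/mol in electronic energy to 86.9 kcal/mol in free energy. By itself the entropy term is -0.6 kcal/mol: on one molecule's way to the saddle point, translation and nearly all rotation stay as they were. The class is counted over 199 steps: their median correction is -4.2 kcal/mol, and four in five of them fall between -6.1 kcal/mol and -3.2 kcal/mol; the step told here lies inside that range. A margin of 1.9 kcal/mol around the electronic barrier less 4.2 kcal/mol took in at least four in five of these steps: keep it for a further step. 91.8 kcal/mol less 4.2 kcal/mol leaves 87.6 kcal/mol; computed: 86.9 kcal/mol; the gap, 0.7 kcal/mol, lies inside the margin.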